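Note to self: read this one from the drawing. On the left of `FC(F)(F)[C:9]1=[C:5](Cl)[C@H:1]2CC[C@@H:7]1[C:2]2=[O:4]>>[O+:4]#[C-:2].FC(F)(F)[C:9]1=[CH:7]CC[CH:1]=[C:5]1Cl`, the carbonyl carbon C2 bridges C1 and C7, each of which carries one hydrogen. Chlorine sits on C5, next to C1, and the trifluoromethyl group sits on C9, next to C7. C5 and C9 share the double bond, and two methylene groups link C1 and C7 on the other side. On the right stand free carbon monoxide and a six-membered ring with two double bonds. Two bonds break, C1-C2 and C7-C2. C1-C5 and C9-C7 rise to double bonds, C5-C9 drops to a single bond, and C2-O4 rises to a triple bond.

As drawn, from left to right, this step is a cheletropic loss of carbon monoxide from a cyclic ketone to a diene.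

From the structures alone, what should this cost? The forecaster reasoned that both bonds to C2 would stretch in one concerted motion along an allowed path, and that the transition state would need no severe distortion. It argued that the bicyclic skeleton would push the system toward the product from the start. A barrier below the cost of a plain carbon-carbon homolysis was therefore expected. The chlorine and trifluoromethyl groups should withdraw density from the double bond, and they should raise the barrier only slightly. Trading the two bonds to C2 for a conjugated diene and the strong triple bond of free carbon monoxide should make the step clearly downhill in electronic energy.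

Barriers are counted from the reactant at its lowest located minimum; unless something else is named they are given in electronic energy, in the gas phase, at ωB97M-V/def2-TZVP//B3LYP-D3(BJ)/def2-SVP. The climb to the saddle point comes out as a 37.2 kcal/mol barrier in electronic energy above the reactant at its lowest located minimum at ωB97M-V/def2-TZVP//B3LYP-D3(BJ)/def2-SVP in the gas phase. The blind forecast of 23.0 kcal/mol for the barrier in electronic energy above the reactant at its lowest located minimum at ωB97M-V/def2-TZVP//B3LYP-D3(BJ)/def2-SVP in the gas phase lies 14.2 kcal/mol under the calculated value.

Now the kinds of energy, one at a time. Zero-point energy comes next, with a 34.6 kcal/mol barrier in electronic energy with zero-point energy above the reactant at its lowest located minimum at ωB97M-V/def2-TZVP//B3LYP-D3(BJ)/def2-SVP in the gas phase.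

The enthalpy of activation is the heat taken up at constant pressure in going from the reactant to the saddle point. For this quantity the calculation has a 35.0 kcal/mol barrier in enthalpy above the reactant at its lowest located minimum at ωB97M-V/def2-TZVP//B3LYP-D3(BJ)/def2-SVP in the gas phase.

Moving on to free energy, the harmonic treatment gives a 34.5 kcal/mol barrier in free energy (harmonic, 1 atm) above the reactant at its lowest located minimum at ωB97M-V/def2-TZVP//B3LYP-D3(BJ)/def2-SVP in the gas phase. Treating the low modes separately gives a 34.4 kcal/mol barrier in free energy (low modes after Grimme, 1 atm) above the reactant at its lowest located minimum at ωB97M-V/def2-TZVP//B3LYP-D3(BJ)/def2-SVP in the gas phase. The standard state is the remaining switch, and the harmonic entry there is a 34.5 kcal/mol barrier in free energy (harmonic, 1 M) above the reactant at its lowest located minimum at ωB97M-V/def2-TZVP//B3LYP-D3(BJ)/def2-SVP in the gas phase. Its low-mode partner stands at a 34.4 kcal/mol barrier in free energy (low modes after Grimme, 1 M) above the reactant at its lowest located minimum at ωB97M-V/def2-TZVP//B3LYP-D3(BJ)/def2-SVP in the gas phase.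

Where does the count start? The minimum at the reactant end of the path is a starting point of its own, and from it the calculation has a 37.2 kcal/mol barrier in electronic energy above the minimum at the reactant end of the path at ωB97M-V/def2-TZVP//B3LYP-D3(BJ)/def2-SVP in the gas phase.

Last question: where does the step lead?

The step has a reaction energy of 4.6 kcal/mol in electronic energy between the minima at the two ends of the path at ωB97M-V/def2-TZVP//B3LYP-D3(BJ)/def2-SVP in the gas phase. It also has a reaction energy of 7.0 kcal/mol in electronic energy between the minima at the two ends of the path at B3LYP-D3(BJ)/def2-SVP in the gas phase. It further has a reaction energy of 6.9 kcal/mol in electronic energy between the separate, relaxed molecules of the two sides at ωB97M-V/def2-TZVP//B3LYP-D3(BJ)/def2-SVP in the gas phase. The blind forecast of -17.0 kcal/mol for the reaction energy in electronic energy between the separate, relaxed molecules of the two sides at ωB97M-V/def2-TZVP//B3LYP-D3(BJ)/def2-SVP in the gas phase lies 23.9 kcal/mol under the calculated value.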